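`N#CC[N:5]=[N+:4]=[N-:3].COC(OC)/[CH:9]=[CH:7]/C`

Reading the drawing first: the azide end N5 carries a cyanomethyl group, with the cyano group one methylene away from it, and N3 is the bare terminal nitrogen. On the alkene, C7 carries a methyl group and C9 carries the carbon of a dimethyl acetal, trans across C7-C9: `N#CC[N:5]=[N+:4]=[N-:3].COC(OC)/[CH:9]=[CH:7]/C>>COC(OC)[C@H:9]1[N:3]=[N:4][N:5](CC#N)[C@@H:7]1C`. As drawn, from left to right, this step is a 1,3-dipolar cycloaddition of an azide to an alkene. N5-C7 forms, N3-C9 forms, C7-C9 drops to a single bond and N5-N4 drops to a single bond. The product holds a five-membered ring of C9, N3, N4, N5 and C7.

The forecaster judged the alkene to be close to electronically neutral. It reasoned that the acetal would withdraw mildly and that the methyl would donate mildly. The forecaster expected the barrier to be governed mainly by the distortion needed to bend the azide and pyramidalize both alkene carbons. It thought the cyano group should help a little by lowering the azide's accepting orbital. The forecaster reasoned that groups flanking both forming bonds should raise the barrier. Two pi bonds traded for two sigma bonds should make the whole step clearly downhill. The forecaster thought the new ring and its weak nitrogen-nitrogen linkage should keep the release moderate.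

Now the energies. Unless something else is named, barriers are counted from the separated molecules and given in electronic energy, in the gas phase, at ωB97M-V/def2-TZVP//B3LYP-D3(BJ)/def2-SVP. The calculation gives a 17.6 kcal/mol barrier in electronic energy above the separated molecules at ωB97M-V/def2-TZVP//B3LYP-D3(BJ)/def2-SVP in the gas phase. As for the height of that climb, the blind forecast of 24.0 kcal/mol for the barrier in electronic energy above the separated molecules at ωB97M-V/def2-TZVP//B3LYP-D3(BJ)/def2-SVP in the gas phase came out 6.4 kcal/mol too high.

Then the kinds of energy, one at a time. Zero-point energy comes in with an 18.7 kcal/mol barrier in electronic energy with zero-point energy above the separated molecules at ωB97M-V/def2-TZVP//B3LYP-D3(BJ)/def2-SVP in the gas phase. Next in line stands an 18.2 kcal/mol barrier in enthalpy above the separated molecules at ωB97M-V/def2-TZVP//B3LYP-D3(BJ)/def2-SVP in the gas phase. Moving to free energy, the climb comes out as a 31.5 kcal/mol barrier in free energy (harmonic, 1 atm) above the separated molecules at ωB97M-V/def2-TZVP//B3LYP-D3(BJ)/def2-SVP in the gas phase. Grimme's treatment of the low modes brings a 32.6 kcal/mol barrier in free energy (low modes after Grimme, 1 atm) above the separated molecules at ωB97M-V/def2-TZVP//B3LYP-D3(BJ)/def2-SVP in the gas phase.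

For a dissolved species, the standard state fixes the reference concentration, taken as unit molarity, at which its free energy is quoted. On that footing the harmonic treatment has a 29.6 kcal/mol barrier in free energy (harmonic, 1 M) above the separated molecules at ωB97M-V/def2-TZVP//B3LYP-D3(BJ)/def2-SVP in the gas phase. The Grimme treatment has a 30.7 kcal/mol barrier in free energy (low modes after Grimme, 1 M) above the separated molecules at ωB97M-V/def2-TZVP//B3LYP-D3(BJ)/def2-SVP in the gas phase.

Where does the count start? The second zero gives a 22.5 kcal/mol barrier in electronic energy above the complex of the two partners at ωB97M-V/def2-TZVP//B3LYP-D3(BJ)/def2-SVP in the gas phase. That same zero also carries a 25.3 kcal/mol barrier in free energy (harmonic, 1 atm) above the complex of the two partners at ωB97M-V/def2-TZVP//B3LYP-D3(BJ)/def2-SVP in the gas phase. Counted from the complex of the two partners the barrier in electronic energy at B3LYP-D3(BJ)/def2-SVP in the gas phase is 6.9 kcal/mol higher than counted from the separated molecules. The depth of the complex is no sharp number here: in a double-zeta basis close partners borrow each other's basis functions, and that lowers both the complex and the transition state by a few kcal/mol against the separated molecules.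

Last, where the step leads. The step has a reaction energy of -27.9 kcal/mol in electronic energy between the minima at the two ends of the path at ωB97M-V/def2-TZVP//B3LYP-D3(BJ)/def2-SVP in the gas phase. It shows a reaction energy of -24.0 kcal/mol in electronic energy between the minima at the two ends of the path at B3LYP-D3(BJ)/def2-SVP in the gas phase. It also carries a reaction energy of -36.7 kcal/mol in electronic energy between the separate, relaxed molecules of the two sides at ωB97M-V/def2-TZVP//B3LYP-D3(BJ)/def2-SVP in the gas phase. The blind forecast of -25.0 kcal/mol for the reaction energy in electronic energy between the separate, relaxed molecules of the two sides at ωB97M-V/def2-TZVP//B3LYP-D3(BJ)/def2-SVP in the gas phase came out 11.7 kcal/mol too high.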